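`O=[C:3]1[CH2:6][C:9](c2cccc(Cl)c2)=[C:7](Cl)[CH2:2][O:1]1`

Groups first. C3 is the ester carbon: it carries the carbonyl oxygen and is bonded to O1 in the ring. C6 is a ring methylene on C3, and C2 is a ring methylene on O1. C9 carries the meta-chlorophenyl group, C7 carries a chlorine, and a double bond joins C9 to C7. The drawn ring has six members.

The reaction as drawn: `O=[C:3]1[CH2:6][C:9](c2cccc(Cl)c2)=[C:7](Cl)[CH2:2][O:1]1>>O=[C:3]=[O:1].Clc1cccc([C:9](=[CH2:6])[C:7](Cl)=[CH2:2])c1`.

The step drawn here, read from left to right, is a retro-hetero-Diels-Alder loss of carbon dioxide from a 3,6-dihydro-2-pyranone to a diene.

Reading the labels, C6-C3 and C2-O1 break. C6-C9, C7-C2 and O1-C3 each rise to a double bond, and C9-C7 drops to a single bond. C3 leaves with both its oxygens as carbon dioxide, and the four carbons C6, C9, C7 and C2 remain as the diene.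

The forecaster pictured one transition state with the electrons reorganizing around the ring. It reasoned that carbon dioxide would be a poor partner in the forward direction, and it concluded that the extrusion should be hard. It expected the aryl group on C9 and the chlorine on C7 to help only modestly. For the energy of the whole step, the forecaster reasoned that carbon dioxide would be very stable and that a conjugated diene would form. It also reasoned that two strong sigma bonds would be traded for two pi bonds, and it concluded that the electronic energy should go uphill.

What follows is electronic energy at ωB97M-V/def2-TZVP on geometries from B3LYP-D3(BJ)/def2-SVP in the gas phase wherever nothing else is named, with each barrier counted from the reactant at its lowest located minimum.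

For the saddle point of this step, the calculation gives a barrier of 45.5 kcal/mol in electronic energy above the reactant at its lowest located minimum at ωB97M-V/def2-TZVP//B3LYP-D3(BJ)/def2-SVP in the gas phase. On the climb, the blind forecast of 44.0 kcal/mol for the barrier in electronic energy above the reactant at its lowest located minimum at ωB97M-V/def2-TZVP//B3LYP-D3(BJ)/def2-SVP in the gas phase lies 1.5 kcal/mol under the calculated value and counts as a hit.

The end of the path is a starting point of its own, and the step also comes with a barrier of 45.5 kcal/mol in electronic energy above the minimum at the reactant end of the path at ωB97M-V/def2-TZVP//B3LYP-D3(BJ)/def2-SVP in the gas phase.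

Now the same structures under the other functionals and basis sets: with the saddle point and the minima on both sides kept as optimised at B3LYP-D3(BJ)/def2-SVP, the barrier in electronic energy above the reactant at its lowest located minimum in the gas phase comes to 39.4 kcal/mol at B3LYP-D3(BJ)/def2-SVP, 36.6 kcal/mol at B3LYP-D3(BJ)/def2-TZVP, 48.8 kcal/mol at M06-2X/6-31G(d), 42.7 kcal/mol at PBE0-D3(BJ)/def2-TZVP and 45.5 kcal/mol at ωB97M-V/def2-TZVP.

Three shifts come next. With the functional kept, set against B3LYP-D3(BJ)/def2-SVP, B3LYP-D3(BJ)/def2-TZVP//B3LYP-D3(BJ)/def2-SVP lowers the barrier, counted from the reactant at its lowest located minimum, by 2.8 kcal/mol, both in electronic energy in the gas phase. Changing the functional too, set against B3LYP-D3(BJ)/def2-SVP, PBE0-D3(BJ)/def2-TZVP//B3LYP-D3(BJ)/def2-SVP raises the barrier, counted from the reactant at its lowest located minimum, by 3.2 kcal/mol, both in electronic energy in the gas phase. For the remaining one, set against B3LYP-D3(BJ)/def2-SVP, M06-2X/6-31G(d)//B3LYP-D3(BJ)/def2-SVP raises the barrier, counted from the reactant at its lowest located minimum, by 9.4 kcal/mol, both in electronic energy in the gas phase.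

Now where the step leads. The path has a reaction energy in electronic energy between the minima at the two ends of the path at ωB97M-V/def2-TZVP//B3LYP-D3(BJ)/def2-SVP in the gas phase that comes to -1.7 kcal/mol. It also carries a reaction energy in electronic energy between the minima at the two ends of the path at B3LYP-D3(BJ)/def2-SVP in the gas phase that comes to -2.0 kcal/mol. The step also shows a reaction energy in electronic energy between the separate, relaxed molecules of the two sides at ωB97M-V/def2-TZVP//B3LYP-D3(BJ)/def2-SVP in the gas phase that comes to 1.2 kcal/mol. The blind forecast of 7.0 kcal/mol for the reaction energy in electronic energy between the separate, relaxed molecules of the two sides at ωB97M-V/def2-TZVP//B3LYP-D3(BJ)/def2-SVP in the gas phase lies 5.8 kcal/mol over the calculated value.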